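`C[C:9]#[C:4][CH2:6][N@+:1](C)(c1ccccc1F)[O-:7]`

The bonds at stake are C9-O7, which has to form, and C6-N1, which has to break, in `C[C:9]#[C:4][CH2:6][N@+:1](C)(c1ccccc1F)[O-:7]>>C[C:9](=[C:4]=[CH2:6])[O:7][N:1](C)c1ccccc1F`. As drawn, from left to right, this step is a [2,3] shift of propargylamine N-oxides to O-allenyl hydroxylamines.

The drawn structures say a good deal about what has to change. In the reactant, N1 carries a formal positive charge and O7 a formal negative one, and N1 bears four different groups: O7, a methyl group, a fluorophenyl ring and the carbon chain through C6. That chain holds a triple bond between C4 and C9, and C9 carries a methyl group. The incoming bond does not go to C6, the carbon that leaves N1, but to C9, the end of the alkyne remote from C6. The nitrogen-oxygen bond survives the step, and the formal charges are gone from the product. In the product, C4 is doubly bonded to both C6 and C9, which makes an allene, and C9 carries O7.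

How high is the saddle point between these two structures? From which minimum is that height counted? And how does the figure move when the same geometries are evaluated at other levels? The answers are several figures for one saddle point, each correct on its own terms, and each has to be read with its terms attached.

A convention comes first: here the level is ωB97M-V/def2-TZVP//B3LYP-D3(BJ)/def2-SVP in the gas phase, energies are told in electronic energy and a barrier is measured from the reactant at its lowest located minimum, save where something else is named. The calculation assigns the step a 19.0 kcal/mol barrier at ωB97M-V/def2-TZVP//B3LYP-D3(BJ)/def2-SVP in the gas phase, in electronic energy, above the reactant at its lowest located minimum.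

The minimum at the reactant end of the path is a starting point of its own. Counted from there, the same saddle point carries an 18.4 kcal/mol barrier at ωB97M-V/def2-TZVP//B3LYP-D3(BJ)/def2-SVP in the gas phase, in electronic energy, above the minimum at the reactant end of the path.

Now the level of theory, with the structures held as they are. With the saddle point and the minima on both sides kept as optimised at B3LYP-D3(BJ)/def2-SVP, the barrier in electronic energy above the reactant at its lowest located minimum in the gas phase comes to 10.6 kcal/mol at B3LYP-D3(BJ)/def2-SVP, 11.9 kcal/mol at B3LYP-D3(BJ)/def2-TZVP, 19.6 kcal/mol at M06-2X/6-311+G(d,p), 13.2 kcal/mol at PBE0-D3(BJ)/def2-SVP and 19.0 kcal/mol at ωB97M-V/def2-TZVP.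

Each shift can be taken against the level of the geometries themselves. Within one functional, from B3LYP-D3(BJ)/def2-SVP to B3LYP-D3(BJ)/def2-TZVP//B3LYP-D3(BJ)/def2-SVP the barrier, counted from the reactant at its lowest located minimum, rises by 1.3 kcal/mol; both barriers are in electronic energy in the gas phase. On the same basis set, from B3LYP-D3(BJ)/def2-SVP to PBE0-D3(BJ)/def2-SVP//B3LYP-D3(BJ)/def2-SVP the barrier, counted from the reactant at its lowest located minimum, rises by 2.6 kcal/mol; both barriers are in electronic energy in the gas phase. For the remaining pair, from B3LYP-D3(BJ)/def2-SVP to M06-2X/6-311+G(d,p)//B3LYP-D3(BJ)/def2-SVP the barrier, counted from the reactant at its lowest located minimum, rises by 9.0 kcal/mol; both barriers are in electronic energy in the gas phase.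

Where does the step lead? The path ends with a -23.4 kcal/mol reaction energy at B3LYP-D3(BJ)/def2-SVP in the gas phase, in electronic energy, between the minima at the two ends of the path. The step shows a -18.2 kcal/mol reaction energy at ωB97M-V/def2-TZVP//B3LYP-D3(BJ)/def2-SVP in the gas phase, in electronic energy, between the minima at the two ends of the path.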